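Student: How high is the barrier for this step, how long are the two forming bonds at the transition state, and how close can somebody get from the structures alone?

Tutor: Let us begin with what the forecaster could see, and what not. It had the drawn reaction, `N#CC[N:7]=[N+:5]=[N-:9].CCOC(=O)C[C:8]#[CH:6]>>CCOC(=O)C[c:8]1[n:7](CC#N)[n:5][n:9][cH:6]1`, along with the bonds that change, the level and the medium, and it had none of the numbers of the calculation. We will take the drawing slowly, as anyone without a computer has to.

The step drawn here, read from left to right, is a 1,3-dipolar cycloaddition of an azide to an alkyne. Partner A is `N#CC[N:7]=[N+:5]=[N-:9]`, which bears N5, N7 and N9, and partner B is `[CH:6]#[C:8]CC(=O)OCC`, which bears C6 and C8.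

Now read the labels off the drawing. N7 carries the cyanomethyl group, N5 stands in the middle of the nitrogen chain, and N9 is its terminal atom. C6 is the end of the triple bond and bears a hydrogen, while C8 carries the methylene group that leads to the ethyl ester. Two bonds form, N7-C8 and N9-C6. The drawn product holds a five-membered ring of three nitrogens and two carbons. Two questions arise from this drawing: what it costs to bring the two molecules together, and where the new contacts stand at the top of the climb.

The forecaster reasoned that the cyanomethyl group on N7 would withdraw electrons mildly. It judged that the methylene group would keep the ester from acting on the triple bond, so that the alkyne should count as essentially unactivated. It concluded that neither partner would be strongly polarized. It reasoned that the distortion needed to bend both molecules toward their ring geometries should govern the barrier above the complex of the two partners.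

The forecaster turned next to the geometry. It reasoned that the N7-C8 contact would bring the cyanomethyl group and the ester-bearing methylene close to each other, so that this bond should be the longer one at the transition state. The forecaster expected N9-C6 to be the shorter bond, since it mistook the terminal nitrogen for the more nucleophilic end, which in an azide is the substituted nitrogen. The forecaster judged that both contacts would stand between ring-bond length and van der Waals contact, and it concluded that the transition state would be central.

Let us now open the calculation and take these questions one at a time. The path has a single stage, and its saddle point has a single imaginary frequency of 432i cm-1.

Take the contact at the substituted nitrogen: the optimised structure has N7-C8 measuring 2.25 Å at the transition state. The forecast of 2.30 Å for N7-C8 proved 0.05 Å too long, which counts as a hit. At the other end of the azide, the saddle point shows N9-C6 measuring 2.11 Å. For the terminal nitrogen, the forecast of 2.15 Å for N9-C6 proved 0.04 Å too long, which counts as a hit. For scale, the path ends with N7-C8 measuring 1.37 Å at the product end of the path and N9-C6 measuring 1.36 Å.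

To say how far these bonds have come, we need a measure, and here the charges are IAO charges and the bond orders are of Wiberg's kind, in the IAO basis, at B3LYP-D3(BJ)/def2-SVP. The forming bonds stand at an N7-C8 bond order of 0.25 at the transition state and an N9-C6 bond order of 0.33. The carbon-carbon bond of the alkyne and the N5-N9 bond of the azide come next, with a C8-C6 bond order of 2.53 and an N5-N9 bond order of 2.12. N7-C8 has covered 20% of the way to its product bond order, and N9-C6 has covered 24% of the way to its product bond order. The two forming bonds have made 22% of their change in bond order on average. On the look of the saddle point as a whole, the blind forecast that the transition state would be central does not hold: the transition state is early.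

Energies remain, and for those that come next, the level is ωB97M-V/def2-TZVP//B3LYP-D3(BJ)/def2-SVP in the gas phase, the energies are given in free energy (low modes after Grimme, 1 atm) and a barrier is counted from the complex of the two partners, unless something else is named. Over the whole step, the calculation arrives at a reaction energy of -64.4 kcal/mol between the minima at the two ends of the path, in free energy (low modes after Grimme, 1 atm) at ωB97M-V/def2-TZVP//B3LYP-D3(BJ)/def2-SVP in the gas phase.

Now we can take the saddle point apart into its two partners: the electronic distortion energy of partner A at B3LYP-D3(BJ)/def2-SVP in the gas phase, 19.2 kcal/mol, is larger than that of partner B, 8.5 kcal/mol. Their contact brings an electronic interaction energy of -19.6 kcal/mol between the two distorted partners at the transition state at B3LYP-D3(BJ)/def2-SVP in the gas phase.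

That leaves the height of the climb itself, the first thing you asked, and in the calculation with the saddle point and the minima on both sides kept as optimised at B3LYP-D3(BJ)/def2-SVP, the barrier in free energy (low modes after Grimme, 1 atm) above the complex of the two partners in the gas phase comes to 19.8 kcal/mol at B3LYP-D3(BJ)/def2-SVP, 19.0 kcal/mol at B3LYP/6-31G(d), 20.8 kcal/mol at PBE0-D3(BJ)/def2-TZVP, 25.5 kcal/mol at ωB97X-D/def2-TZVP and 24.0 kcal/mol at ωB97M-V/def2-TZVP. The blind forecast of 25.0 kcal/mol for the barrier in free energy (low modes after Grimme, 1 atm) above the complex of the two partners at ωB97M-V/def2-TZVP//B3LYP-D3(BJ)/def2-SVP in the gas phase proved 1.0 kcal/mol too high, which counts as a hit.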